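The drawn structures are `C(=C/[C:4]#[CH:2])/CCCC/C=C\C#CC#CCCCC#CC#C[C@H](CO)O.[N-:8]=[N+:3]=[N:7]Cc1ccc(cc1)F>>C(CCC/C=C\[c:4]1[cH:2][n:7](Cc2ccc(cc2)F)[n:3][n:8]1)/C=C\C#CC#CCCCC#CC#C[C@H](CO)O`. The substrate carries a terminal alkyne, with hydrogen on C2 and a cis-alkene on C4. Beyond that alkene come four methylene groups, a second cis-alkene, two diyne units separated by three methylene groups, and a diol at the far terminus. In the fluorobenzyl azide, N7 carries the benzylic methylene group, N3 is the central nitrogen and N8 is the terminal nitrogen. In the product, C2 is bonded to N7 and C4 is bonded to N8, so a triazole ring has closed. The bonds that form are C2-N7 and C4-N8. The drawing shows a cycloaddition of an azide to a terminal alkyne that gives the 1,4-triazole.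

The forecaster was given the structures, the changing bonds, the method and the questions, and no number. The forecaster reasoned that the polyyne chain and the diol were too remote to act on the reacting carbons. It reasoned that only the conjugated cis-alkene next to C4 would matter. The forecaster judged that the fluorobenzyl group would behave as a simple alkyl substituent on the azide. The forecaster reasoned that the azide would have to bend and the alkyne would have to distort from linearity. That distortion should cost energy. The enyne conjugation should lower the barrier slightly by stabilising the character developing at C4. The forecaster thought that some contact between the two partners might be lost at the transition state. The forecaster inferred a single figure for the barrier from these factors.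

For the two forming bonds, the terminal carbon C2 was expected to be the more accessible site. The forecaster reasoned that bonding at C2 would place electron deficiency or radical character on C4. The alkenyl group should delocalise that character. The forecaster concluded that C2-N7 would be the shorter forming bond at the saddle point and that C4-N8 would be the longer one.

Behind both energies and geometries stands OrbMol v2 (a neural network potential). The potential was built to copy ωB97M-V with def2-TZVPD. Geometries and energies both carry a correction from a small network trained on similar steps at the potential's target DFT level. The measure is gas-phase electronic energy, from the complex of both partners. For the overall step, the computation returns a -68.8 kcal/mol reaction energy between the two end minima. The climb from the reactants comes out as a barrier of 24.3 kcal/mol. The blind guess of 23.0 kcal/mol for the barrier ended up 1.3 kcal/mol too low. The barrier counts from a single conformer and arrangement of the partners, and a lower one may exist.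

The bonding at the transition state comes next, and GFN2-xTB gave the Wiberg bond orders and the charges. The two bonds that form appear as C2-N7 with a bond order of 0.28 at the saddle point and C4-N8 with a bond order of 0.24. Within the alkyne unit, the same structure has C2-C4 with a bond order of 2.52. Within the azide unit, it has N7-N3 with a bond order of 1.45 and N3-N8 with a bond order of 2.10. Between the partners, the substrate has given up electron density at the transition state, and the fluorobenzyl azide has taken up electron density at the transition state.

The geometry gives the remaining comparison. The product has C2-N7 measuring 1.35 Å at the end of the path and C4-N8 at 1.37 Å at the product end. The optimised saddle point shows C2-N7 measuring 2.07 Å. The forecast of 2.14 Å for C2-N7 lay 0.07 Å too long. Across the other new bond, the same structure has C4-N8 at 2.22 Å at the saddle point. The guess of 2.24 Å for C4-N8 was 0.02 Å too long.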